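`C[C:9](C(O)[CH:7]([C:5](=O)O)[NH2:2])=[O:1]`

C5-C9 and O1-H2 are to be made, and C7-C5 and N2-H2 are to be broken, in `C[C:9](C(O)[CH:7]([C:5](=O)O)[NH2:2])=[O:1]>>[H]/[N:2]=[CH:7]/C(O)[C:9](C)([OH:1])[C:5](=O)O`. A carbon-carbon bond forms, a hydrogen-oxygen bond forms, a carbon-carbon bond breaks, a hydrogen-nitrogen bond breaks, a carbon-nitrogen single bond becomes a double bond and a carbon-oxygen double bond becomes a single bond: this pattern the step shares with the other members of its class, steps that start from one molecule, all from a public data set, all recomputed at one level. In the steps of one class the same bonds change and the same ones share an atom; the members have at most 10 non-hydrogen atoms.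

What is the reactant? It is an open chain of five carbons, `C[C:9](=[O:1])C(O)[CH:7]([NH2:2])[C:5](=O)O`. At one end a methyl group stands on C9, and C9 carries O1 as a ketone oxygen. The carbon beside C9 has no label; it bears a hydroxyl group and one hydrogen, and it links C9 to C7. At the other end of the chain stands C7, with one hydrogen, the amino nitrogen N2 and the carbon C5 of a carboxylic acid group. N2 carries two hydrogens, and H2 is one of them.

How far apart are the atoms of the new carbon-carbon bond? C5 and C9 are not bonded in the reactant. C7 and the hydroxyl-bearing carbon stand between them.

How do the changes share their atoms? Each reacting atom takes part in two changes. C7-C5 breaks at C7, where C7-N2 rises to a double bond, and N2-H2 breaks at N2. C5-C9 forms at C9, where C9-O1 drops to a single bond, and O1-H2 forms at O1. At the saddle point the reacting atoms form a ring of six atoms: C5, C9, O1, H2, N2 and C7.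

What does the product hold that is new? In `[H]/[N:2]=[CH:7]/C(O)[C:9](C)([OH:1])[C:5](=O)O`, C9 bears the methyl group, the hydroxyl group of O1, the acid group of C5 and the hydroxyl-bearing carbon. C7 is an imine carbon with one hydrogen, and N2 is an imine nitrogen with one hydrogen.

In this class one molecule passes through the saddle point; level, geometries and harmonic frequencies: B3LYP-D3(BJ)/def2-SVP, gas phase; both barriers count from the minimum at the reactant end of the path. To the electronic barrier is added the change in zero-point energy, the energy that a molecule's vibrations keep even at absolute zero. The electronic barrier of this step, 57.4 kcal/mol, becomes 54.4 kcal/mol with zero-point energy: the correction amounts to -3.0 kcal/mol. Counted over 53 of the class's steps, the correction has a median of -3.3 kcal/mol; the middle four fifths reach from -4.6 kcal/mol to -1.9 kcal/mol; the step told here lies inside that range. The rule to carry over: electronic barrier less 3.3 kcal/mol gives the barrier with zero-point energy, within 1.4 kcal/mol for at least four in five counted steps. Checked on this step itself: 54.1 kcal/mol from the rule, 54.4 kcal/mol from the calculation, a distance of 0.3 kcal/mol, inside the margin.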